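Question: what barrier does the calculation give for the step `Clc1cccc([C:2]2=[CH:1][C@@H:8]3O[C@H:6]2[CH:7]=[CH:4]3)c1>>Clc1cccc([C:2]#[CH:1])c1.o1[cH:8][cH:4][cH:7][cH:6]1`, and how far does that number differ from level to level?

Answer: C2 carries the chlorophenyl ring, with the chlorine meta to the point of attachment, and C1 carries a hydrogen; these two atoms are joined by a drawn double bond. C8 and C6 are the bridgeheads. Each holds one hydrogen and the bridging oxygen, C8 is bonded to C1, and C6 is bonded to C2. The other double bond, C4-C7, links the bridgeheads through C4 on C8 and C7 on C6.

Two bonds must break, C8-C1 and C6-C2. C2-C1 then becomes the triple bond of a terminal alkyne that keeps the chlorophenyl ring. The five atoms C8, C4, C7, C6 and the oxygen remain as a furan ring, in which C8-C4 and C7-C6 gain double-bond character and C4-C7 drops to a single bond.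

The step drawn here, read from left to right, is a retro-Diels-Alder loss of an alkyne from a 7-oxanorbornadiene to a furan.

The saddle point and the minima on both sides were optimised at B3LYP-D3(BJ)/def2-SVP, and every other level below is a single point on those geometries. How high is the saddle point above the reactant? What does the reaction energy come to? What does each other level give for these two numbers?

What follows is electronic energy at B3LYP-D3(BJ)/def2-SVP in the gas phase wherever nothing else is named, with each barrier counted from the reactant at its lowest located minimum.

For breaking C8-C1 and C6-C2, the calculation finds a barrier of 35.2 kcal/mol in electronic energy above the reactant at its lowest located minimum at B3LYP-D3(BJ)/def2-SVP in the gas phase. The step as a whole comes with a 12.5 kcal/mol reaction energy in electronic energy between the separate, relaxed molecules of the two sides at B3LYP-D3(BJ)/def2-SVP in the gas phase.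

Now the other levels. Next in line, with the basis set kept and the dispersion term left out, stands a barrier of 34.7 kcal/mol in electronic energy above the reactant at its lowest located minimum at B3LYP/def2-SVP//B3LYP-D3(BJ)/def2-SVP in the gas phase. The reaction energy there is a 5.0 kcal/mol reaction energy in electronic energy between the separate, relaxed molecules of the two sides at B3LYP/def2-SVP//B3LYP-D3(BJ)/def2-SVP in the gas phase. Going from B3LYP-D3(BJ)/def2-SVP to B3LYP/def2-SVP//B3LYP-D3(BJ)/def2-SVP, in electronic energy in the gas phase, moves the barrier, counted from the reactant at its lowest located minimum, by 0.5 kcal/mol, which counts as about the same.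

With the dispersion term back in place, the basis set alone is exchanged, and the step now has a barrier of 33.6 kcal/mol in electronic energy above the reactant at its lowest located minimum at B3LYP-D3(BJ)/def2-TZVP//B3LYP-D3(BJ)/def2-SVP in the gas phase. Beside it stands a 7.9 kcal/mol reaction energy in electronic energy between the separate, relaxed molecules of the two sides at B3LYP-D3(BJ)/def2-TZVP//B3LYP-D3(BJ)/def2-SVP in the gas phase. Going from B3LYP-D3(BJ)/def2-SVP to B3LYP-D3(BJ)/def2-TZVP//B3LYP-D3(BJ)/def2-SVP, in electronic energy in the gas phase, lowers the barrier, counted from the reactant at its lowest located minimum, by 1.6 kcal/mol.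

The remaining two levels share one functional and differ in basis set. The first of them brings a barrier of 40.0 kcal/mol in electronic energy above the reactant at its lowest located minimum at M06-2X/6-31G(d)//B3LYP-D3(BJ)/def2-SVP in the gas phase. For the two sides of the step it brings a 15.6 kcal/mol reaction energy in electronic energy between the separate, relaxed molecules of the two sides at M06-2X/6-31G(d)//B3LYP-D3(BJ)/def2-SVP in the gas phase. Going from B3LYP-D3(BJ)/def2-SVP to M06-2X/6-31G(d)//B3LYP-D3(BJ)/def2-SVP, in electronic energy in the gas phase, raises the barrier, counted from the reactant at its lowest located minimum, by 4.8 kcal/mol.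

The second of them, with the basis set already met above, brings a barrier of 37.7 kcal/mol in electronic energy above the reactant at its lowest located minimum at M06-2X/def2-TZVP//B3LYP-D3(BJ)/def2-SVP in the gas phase. Its figure for the two sides is a 9.9 kcal/mol reaction energy in electronic energy between the separate, relaxed molecules of the two sides at M06-2X/def2-TZVP//B3LYP-D3(BJ)/def2-SVP in the gas phase. Going from B3LYP-D3(BJ)/def2-SVP to M06-2X/def2-TZVP//B3LYP-D3(BJ)/def2-SVP, in electronic energy in the gas phase, raises the barrier, counted from the reactant at its lowest located minimum, by 2.5 kcal/mol.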